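Question: which bonds change in the reaction `C[N+:1](=[CH2:8])[N-:3]C(=O)C(F)(F)F.Fc1cc(F)cc([C:7]#[CH:6])c1>>C[N:1]1[CH2:8][CH:6]=[C:7](c2cc(F)cc(F)c2)[N:3]1C(=O)C(F)(F)F`, in what sequence, and how high is the barrier on the way?

Answer. Start with the left-hand side, where the first partner is `[CH2:8]=[N+:1](C)[N-:3]C(=O)C(F)(F)F`. Its N1 carries a methyl group and a formal positive charge, and it is joined by a double bond to the methylene carbon C8 and by a single bond to N3. N3 bears the formal negative charge and a carbonyl group, whose carbon holds a trifluoromethyl group. The second partner is `[CH:6]#[C:7]c1cc(F)cc(F)c1`. Its C6 is the terminal alkyne carbon and carries one hydrogen; its C7 carries a phenyl ring with two fluorine atoms. C8 and N3 are thus the two ends of the three-atom unit around N1, and C6 and C7 are the two ends of the triple bond.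

On the right-hand side, the product `C[N:1]1[CH2:8][CH:6]=[C:7](c2cc(F)cc(F)c2)[N:3]1C(=O)C(F)(F)F` holds a five-membered ring. In it N1 keeps its methyl group, N3 keeps its carbonyl group, C7 keeps the phenyl ring and C6 keeps its hydrogen. Reading the two sides against each other, C8-C6 and N3-C7 are the new bonds. C8-N1 drops to a single bond. C6-C7 is drawn triple on the left and double on the right.

The step drawn here, read from left to right, is a 1,3-dipolar cycloaddition of an azomethine imine to an alkyne.

As a convention for the path, the setting, unless another is named: electronic energy, B3LYP-D3(BJ)/def2-SVP, the gas phase, with a barrier measured from the complex of the two partners. For the bonds, by bond order is meant the Wiberg bond order in the IAO basis, by charge the IAO charge.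

Where along the path does the transition state lie? The transition state comes at 22% of the stretch of the path in which the bonds change. How high does it stand? The calculation arrives at a barrier that comes to 12.9 kcal/mol above the complex of the two partners, in electronic energy at B3LYP-D3(BJ)/def2-SVP in the gas phase. Beside it stands a barrier that comes to 18.7 kcal/mol above the complex of the two partners, in electronic energy at ωB97M-V/def2-TZVP//B3LYP-D3(BJ)/def2-SVP in the gas phase.

How far have the two forming bonds changed at this saddle point? The two forming bonds have made 26% of their change in bond order at the transition state, on average: by that measure (under 40% early, over 60% late) it is early; where it lies on the way, in per cent of the stretch, is another measure. Which of the two has come further? At the transition state, C8-C6 is further along than N3-C7.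

The atoms to watch now are C8 and C6, and N3 and C7. At 26% of the stretch of the path in which the bonds change, the electronic energy at B3LYP-D3(BJ)/def2-SVP in the gas phase is 12.3 kcal/mol above the complex of the two partners, with C8-C6 at 1.90 Å (bond order 0.55), N3-C7 at 2.86 Å (0.12).

Do the two bonds change together or one after the other? Along the path N3-C7 lags behind C8-C6. C8-C6 is half changed at 24% of the stretch of the path in which the bonds change, and N3-C7 is half changed at 71% of that stretch. The path runs in one stage.

The atoms to watch from here on are N3 and C7. At 76% of the stretch of the path in which the bonds change, the electronic energy at B3LYP-D3(BJ)/def2-SVP in the gas phase is 8.1 kcal/mol below the complex of the two partners, with C8-C6 at 1.53 Å (bond order 0.97), N3-C7 at 1.93 Å (0.60).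

From the point at 76% of that stretch the energy has 36.6 kcal/mol yet to fall to the minimum at the product end of the path. The step carries a -44.7 kcal/mol reaction energy between the minima at the two ends of the path, in electronic energy at B3LYP-D3(BJ)/def2-SVP in the gas phase.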